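I start with what the forecaster could see, and what not. It saw the two structures, the list of bonds that change, and the method. It saw no energy, no length and no bond order.

So I look at the same thing. The reactant is `N/[CH:2]=[C:7](/N)N[C:4](O)=[O:5]`. The product is `N[C@H:2]1[O:5][C@@:4]2(O)N[C@:7]21N`. Two bonds are new. C4-C7 forms. C2-O5 forms. The four reacting atoms C2, C7, C4 and O5 make a ring of four atoms. C7 is already tied to C4 through a nitrogen, so the new carbon-carbon bond also closes a ring of three atoms. The product is bicyclic, with the two small rings sharing one edge. In the drawing, C7-C2 drops to a single bond. The same goes for C4-O5, which drops to a single bond.

Now the reasoning from the structures alone. The forecaster reasoned that a thermal closure of two double bonds onto a four-membered ring should be costly. It reasoned that the polarity of the two partners would give no help to this way of joining them. It also thought that the compact bicyclic product would add to the cost. From that it expected a high barrier.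

On the geometry, the forecaster mistakenly argued that the amino groups on C7 could steady positive charge there as C4 becomes tetrahedral, though bonding C7 to C4 first would put that charge on C2. It expected the carbon-carbon bond to be somewhat further on for that reason, and it expected the carbon-oxygen bond to trail. The forecaster judged that both bonds would still be well under way at the saddle point, since the product was thought to be so compact. It therefore guessed a carbon-carbon distance still clearly stretched, and it guessed a carbon-oxygen distance slightly beyond that. Overall it expected a saddle point midway between the two ends.

Now I go through the calculation, one item at a time. I take the geometry of the saddle point to begin with. For the carbon-carbon contact the calculation gives C4-C7 at 1.50 Å at the transition state. On this length: the forecast of 2.10 Å for C4-C7 is 0.60 Å longer than the calculated value. For reference, the finished bond shows C4-C7 at 1.47 Å at the product end of the path.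

Next the carbon-oxygen contact. The calculation gives C2-O5 at 2.22 Å at the transition state. On this length: the forecast of 2.20 Å for C2-O5 is 0.02 Å shorter than the calculated value and counts as a hit. The finished bond shows C2-O5 at 1.52 Å at the product end of the path.

How far has each bond come? I need a convention for that: charges are IAO charges and bond orders are Wiberg bond orders in the IAO basis, at B3LYP-D3(BJ)/def2-SVP. The calculation finds that C4-C7 has made 89% of its change in bond order at the transition state. It also finds that C2-O5 has made 28% of its change in bond order. I commit to the comparison: the bond order of C4-C7 at the transition state, 0.81, is larger than that of C2-O5, 0.24. The old double bonds show a C7-C2 bond order of 0.98 at the transition state and a C4-O5 bond order of 1.23. Then the mean: on average the two forming bonds stand at 58% of their change in bond order. On the position of the saddle point: the blind forecast that the transition state would be central holds: this is a central transition state.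

The energy is left. A convention again: unless something else is named, an energy here is an electronic energy at M06-2X/def2-TZVP on geometries from B3LYP-D3(BJ)/def2-SVP in the gas phase, and a barrier is counted from the minimum at the reactant end of the path. For the two ends, the calculation gives a reaction energy of 57.8 kcal/mol in electronic energy between the minima at the two ends of the path at M06-2X/def2-TZVP//B3LYP-D3(BJ)/def2-SVP in the gas phase. For the climb itself, the calculation gives a barrier of 73.9 kcal/mol in electronic energy above the minimum at the reactant end of the path at M06-2X/def2-TZVP//B3LYP-D3(BJ)/def2-SVP in the gas phase. On the barrier: the blind forecast of 52.0 kcal/mol for the barrier in electronic energy above the minimum at the reactant end of the path at M06-2X/def2-TZVP//B3LYP-D3(BJ)/def2-SVP in the gas phase lies 21.9 kcal/mol under the calculated value.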